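`COC(=O)c1ccc([S@:6]([CH2:4][CH:7]=[CH2:1])=[O:5])cc1>>COC(=O)c1ccc([S:6][O:5][CH2:1][CH:7]=[CH2:4])cc1`

`CC(=O)OC[S@:6]([CH2:4][CH:7]=[CH2:1])=[O:5]>>CC(=O)OC[S:6][O:5][CH2:1][CH:7]=[CH2:4]`

The two reactions shown share their class: either one, taken from left to right as drawn, is a [2,3]-sigmatropic rearrangement of an allylic sulfoxide or selenoxide (the Mislow-Evans type).

Both reactions change bonds among the same five labelled atoms: S6, O5, C4, C7 and C1. On the left-hand side of each stands a sulfoxide with an allyl chain: its methylene end C4 is bonded to S6, C7 is its middle carbon, and its terminal carbon C1 is doubly bonded to C7. S6 also carries O5, drawn with a double bond, and one other group. On the right-hand side of each, S6 is bonded to O5, O5 is bonded to C1, and C4 is the terminal carbon of the allyl chain. C1-O5 forms and C4-S6 breaks. As drawn, C7-C4 rises to a double bond, C1-C7 drops to a single bond and S6-O5 drops to a single bond.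

The one group that is changed is the group on S6. In the 4-(methoxycarbonyl)phenyl member it is a benzene ring, bonded to S6 through a ring carbon and bearing a methyl ester at the position para to that carbon. In the acetoxymethyl member it is a methylene carbon bonded to S6, and that carbon bears the single-bonded oxygen of an acetate ester. On the left-hand and right-hand sides alike, this group stands directly on S6, an atom whose bonds change.

Both reaction energies are defined alike: the difference between the reactant and the product, each at its lowest located minimum, with the left-hand side subtracted; the four reaction energies are computed at B3LYP-D3(BJ)/def2-SVP for the gas phase; the structures of reactants and products were optimised once, at B3LYP-D3(BJ)/def2-SVP, and their harmonic frequencies come from that level too; reaction energies are ranked with their signs, the more negative being the lower, and not ranked at 1.0 kcal/mol or less apart; each free energy is that of ideal gases at 1 atm and 298.15 K.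

Taken in electronic energy, the reaction energy is -10.7 kcal/mol in the 4-(methoxycarbonyl)phenyl member's case and -12.2 kcal/mol in the acetoxymethyl member's; the difference comes to 1.5 kcal/mol, and the lower value belongs to the acetoxymethyl member.

The reaction energies in free energy are -10.1 kcal/mol (the 4-(methoxycarbonyl)phenyl member) and -11.2 kcal/mol (the acetoxymethyl member); the two differ by 1.1 kcal/mol, with the acetoxymethyl member the lower.

Run the acetoxymethyl member's reaction forwards and the 4-(methoxycarbonyl)phenyl member's backwards, on paper: the energy of that exchange is the acetoxymethyl member's reaction energy less the 4-(methoxycarbonyl)phenyl member's.

The step from electronic energy to free energy changes the reaction energy of the 4-(methoxycarbonyl)phenyl member by +0.6 kcal/mol and that of the acetoxymethyl member by +1.0 kcal/mol; the difference reads -1.5 kcal/mol in electronic energy and -1.1 kcal/mol in free energy and so changes by 0.4 kcal/mol.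

In this class, where 66 pairs of 59 reactions are counted, a reaction energy shifts by 0.5 kcal/mol in the median, a difference by 0.5 kcal/mol (sizes only); eight in ten differences change by 0.9 kcal/mol at most; ranking is possible in electronic energy for 39 pairs: in free energy the ranking comes out the same in 33, opposite in none, too close to call in 6; this pair is one of the pairs counted for the class.

For one more pair from the class, the difference in free energy can be put equal to the one in electronic energy, a rule that is off by 0.9 kcal/mol or less eight times out of ten; in 33 of the 39 ranked pairs the lower member stays the same; in this class one reaction energy alone shifts no more than a difference changes: 0.5 kcal/mol against 0.5 kcal/mol in the median; agreement between the two settings is counted; the accuracy of the harmonic treatment is a separate matter.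

This pair: a change of 0.4 kcal/mol in the difference, within the 0.9 kcal/mol that covers eight pairs in ten; and the acetoxymethyl member keeps the lower reaction energy from electronic energy to free energy.

How often such an estimate holds was counted on some computed cases of the class; for further cases it may hold less often.

The def2-SVP basis is too small for the bonds of oxidised sulfur. On the same geometries the more reliable ωB97M-V/def2-TZVP gives electronic reaction energies of 0.0 kcal/mol for the 4-(methoxycarbonyl)phenyl member and -1.8 kcal/mol for the acetoxymethyl member. In solution an allylic sulfoxide is as a rule more stable than its sulfenate, so that rearrangement usually runs slightly uphill.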